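Exam question: in the step `N[C:7](=O)[N:1]1[CH2:4][CH2:3]1>>N[C:7](=O)[CH2:3][N:1]=[CH2:4]`, which bonds change between the labelled atoms, and how far, and which way, is its barrier corrected?

As drawn, the reactant `N[C:7](=O)[N:1]1[CH2:4][CH2:3]1` has N1 in a three-membered ring with the two methylene carbons C4 and C3, and N1 also carries the carbonyl carbon C7, which bears a doubly bonded oxygen and an amino group. Both C3 and C4 bear two hydrogens and no further substituent. The product is `N[C:7](=O)[CH2:3][N:1]=[CH2:4]`.

In this step a carbon-carbon bond forms, a carbon-carbon bond breaks, a carbon-nitrogen bond breaks and a carbon-nitrogen single bond becomes a double bond; the steps of its class, steps that start from one molecule, taken from two public data sets and computed anew, all share this pattern of bonds between the same elements. The sorting looks at the changing bonds and at which of them share an atom, at nothing beyond in the molecule; the members hold up to 10 non-hydrogen atoms.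

C7-N1 breaks, which parts the carbonyl carbon from the ring nitrogen. C4-C3 breaks in the same step, and the three-membered ring opens at the bond between its two methylene carbons. C7-C3 forms and joins the carbonyl carbon to one of these two methylene carbons. N1-C4 rises to a double bond. At the saddle point the reacting atoms C7, C3, C4 and N1 form a ring of four atoms. In the product, C3 stands between the carbonyl carbon and N1, and C4 is a methylene end on the new double bond.

In this class one molecule passes through the saddle point; level, geometries and harmonic frequencies: B3LYP-D3(BJ)/def2-SVP; an ideal gas, 298.15 K, 1 atm; barriers count from the minimum at the reactant end of the path. A Gibbs free energy of activation adds to the electronic barrier the changes in zero-point energy, thermal enthalpy and, times minus the temperature, entropy. This step's barrier goes from 80.8 kcal/mol in electronic energy to 78.4 kcal/mol in free energy: by -2.4 kcal/mol. Counted over 151 of the class's steps, the correction has a median of -3.0 kcal/mol; the middle four fifths reach from -4.1 kcal/mol to -1.5 kcal/mol; the step told here lies inside that range. The rule to carry over: electronic barrier less 3.0 kcal/mol gives the barrier in free energy, within 1.5 kcal/mol for at least four in five counted steps. On this step the rule predicts 77.8 kcal/mol, the calculation finds 78.4 kcal/mol, 0.6 kcal/mol away, inside the margin.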